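`C=C/[CH:3]=[C:7](c1cccnc1)\[CH:2]=[CH:4]/[CH3:1]`

A: One bond to make, H1-C3, and one to break, H1-C1, in this step: `C=C/[CH:3]=[C:7](c1cccnc1)\[CH:2]=[CH:4]/[CH3:1]>>C=C[CH2:3]/[C:7](c1cccnc1)=[CH:2]\[CH:4]=[CH2:1]`.

B: What else changes in the drawing?

A: C1-C4 rises to a double bond and C2-C7 rises to a double bond. C4-C2 drops to a single bond and C7-C3 drops to a single bond. The pyridine ring on C7 is drawn alike on both sides. The step drawn here, read from left to right, is a [1,5]-sigmatropic hydrogen shift.

B: Where do the geometries come from?

A: The saddle point and the minima on both sides were optimised at B3LYP-D3(BJ)/def2-SVP, in gas phase. Every other level is a single point on those geometries.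

B: Then two questions stay open. How high is the barrier at each level, and how far does each level stand from the geometry's own?

A: Energies are given in electronic energy at B3LYP-D3(BJ)/def2-SVP in the gas phase and a barrier is counted from the reactant at its lowest located minimum, unless something else is named. Starting from the optimisation, the step faces a barrier that comes to 37.5 kcal/mol in electronic energy above the reactant at its lowest located minimum at B3LYP-D3(BJ)/def2-SVP in the gas phase.

B: And the single points, one basis set after another?

A: One functional with three basis sets comes next, and the calculation there shows a barrier that comes to 40.4 kcal/mol in electronic energy above the reactant at its lowest located minimum at M06-2X/6-31G(d)//B3LYP-D3(BJ)/def2-SVP in the gas phase. The second basis set brings a barrier that comes to 40.3 kcal/mol in electronic energy above the reactant at its lowest located minimum at M06-2X/6-311+G(d,p)//B3LYP-D3(BJ)/def2-SVP in the gas phase. With the third, the step has a barrier that comes to 40.7 kcal/mol in electronic energy above the reactant at its lowest located minimum at M06-2X/def2-TZVP//B3LYP-D3(BJ)/def2-SVP in the gas phase.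

B: What do the two remaining levels give?

A: The next of them gives a barrier that comes to 40.1 kcal/mol in electronic energy above the reactant at its lowest located minimum at ωB97X-D/6-311+G(d,p)//B3LYP-D3(BJ)/def2-SVP in the gas phase. The last one gives a barrier that comes to 35.7 kcal/mol in electronic energy above the reactant at its lowest located minimum at PBE0-D3(BJ)/def2-SVP//B3LYP-D3(BJ)/def2-SVP in the gas phase.

B: Now the two ends of the path. What separates the reactant from the product at each level?

A: Starting again from the optimisation, the step carries a reaction energy of 5.6 kcal/mol in electronic energy between the reactant and the product, each at its lowest located minimum at B3LYP-D3(BJ)/def2-SVP in the gas phase. The three basis sets of the one functional bring, in turn, a reaction energy of 4.9 kcal/mol in electronic energy between the reactant and the product, each at its lowest located minimum at M06-2X/6-31G(d)//B3LYP-D3(BJ)/def2-SVP in the gas phase. Then comes a reaction energy of 4.3 kcal/mol in electronic energy between the reactant and the product, each at its lowest located minimum at M06-2X/6-311+G(d,p)//B3LYP-D3(BJ)/def2-SVP in the gas phase. The third entry is a reaction energy of 4.3 kcal/mol in electronic energy between the reactant and the product, each at its lowest located minimum at M06-2X/def2-TZVP//B3LYP-D3(BJ)/def2-SVP in the gas phase. The two remaining levels give a reaction energy of 4.3 kcal/mol in electronic energy between the reactant and the product, each at its lowest located minimum at ωB97X-D/6-311+G(d,p)//B3LYP-D3(BJ)/def2-SVP in the gas phase. The last entry is a reaction energy of 5.7 kcal/mol in electronic energy between the reactant and the product, each at its lowest located minimum at PBE0-D3(BJ)/def2-SVP//B3LYP-D3(BJ)/def2-SVP in the gas phase.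

B: Back to the barrier. How far does each level stand from the geometry's own, taken in the same order?

A: Begin with the first basis set: from B3LYP-D3(BJ)/def2-SVP to M06-2X/6-31G(d)//B3LYP-D3(BJ)/def2-SVP the barrier, counted from the reactant at its lowest located minimum, rises by 2.9 kcal/mol; both barriers are in electronic energy in the gas phase. For the second, from B3LYP-D3(BJ)/def2-SVP to M06-2X/6-311+G(d,p)//B3LYP-D3(BJ)/def2-SVP the barrier, counted from the reactant at its lowest located minimum, rises by 2.8 kcal/mol; both barriers are in electronic energy in the gas phase. For the third, from B3LYP-D3(BJ)/def2-SVP to M06-2X/def2-TZVP//B3LYP-D3(BJ)/def2-SVP the barrier, counted from the reactant at its lowest located minimum, rises by 3.2 kcal/mol; both barriers are in electronic energy in the gas phase. Turning to the next functional, from B3LYP-D3(BJ)/def2-SVP to ωB97X-D/6-311+G(d,p)//B3LYP-D3(BJ)/def2-SVP the barrier, counted from the reactant at its lowest located minimum, rises by 2.6 kcal/mol; both barriers are in electronic energy in the gas phase. For the last level, from B3LYP-D3(BJ)/def2-SVP to PBE0-D3(BJ)/def2-SVP//B3LYP-D3(BJ)/def2-SVP the barrier, counted from the reactant at its lowest located minimum, falls by 1.8 kcal/mol; both barriers are in electronic energy in the gas phase.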